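I look at the drawn structures along with the forecaster, and the forecaster thought at once of a shift of a ring carbon from nitrogen to carbon. Let me set the scene before I follow that thought. The reactant is `[H]/[C-:4]=[N+:9]1/N(O)C[C:2]1=C`. It has a four-membered ring. N9 carries the formal positive charge, and outside the ring C4 carries the formal negative charge and one hydrogen. C2 is a ring carbon with a methylene group attached by a double bond. The product is `C=[C:2]1CN(O)[N:9]=[CH:4]1`. It has a five-membered ring and no formal charges. I commit to the bookkeeping. C2-C4 forms. C2-N9 breaks. C4 ends up inside the ring, between C2 and N9.

Now the forecaster's line of thought. The forecaster pictured C2 sliding across the bond between N9 and C4, bridging both ends on the way. It reasoned that the negative carbon would reach for C2 from a long distance, so the new bond should still be long at the top of the path. The forecaster argued that the bond from C2 to the positive nitrogen would be weakened already by its place in the small ring. The forecaster concluded that this bond should need only some stretching to let go. It reasoned that the neutral, conjugated product would lie well below the reactant, so the transition state should come early. The forecaster judged that these features would make the step easy, and the barrier was expected to be low.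

That is the forecast. I turn to the calculation, and I take geometry as my starting question. How long is the new bond at the saddle point? The optimised structure has C2-C4 measuring 1.84 Å at the transition state. On that distance, the forecast of 2.05 Å for C2-C4 was 0.21 Å too long. For scale I note C2-C4 measuring 1.47 Å at the product end of the path.

Next question: the bond that opens. It starts with C2-N9 measuring 1.45 Å at the reactant end of the path. At the top of the path I find C2-N9 measuring 1.57 Å at the transition state. The forecast of 1.72 Å for C2-N9 was 0.15 Å too long, which counts as a hit.

Lengths are one measure. Bond orders are another, and I need a convention: by bond order is meant the Wiberg bond order in the IAO basis, by charge the IAO charge, at B3LYP-D3(BJ)/def2-SVP. The saddle point shows a bond order of 0.41 for C2-C4 at the transition state and a bond order of 0.75 for C2-N9. In terms of progress, C2-C4 has covered 34% of the way to its product bond order, and C2-N9 has covered 24% of the way to its product bond order. One figure for both bonds: the two forming and breaking bonds have made 29% of their change in bond order on average. Alongside it stands a synchronicity of 0.83 at the transition state. About the course of the path, the path runs in one stage. Where, then, does the saddle point sit along the path? As to its position, the blind forecast that the transition state would be early holds: the transition state is early.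

Only the energies remain. I fix the convention: energies are given in electronic energy at ωB97M-V/def2-TZVP//B3LYP-D3(BJ)/def2-SVP in the gas phase, unless something else is named, and a barrier is counted from the minimum at the reactant end of the path. From end to end the calculation finds a reaction energy in electronic energy between the minima at the two ends of the path at ωB97M-V/def2-TZVP//B3LYP-D3(BJ)/def2-SVP in the gas phase that comes to -60.6 kcal/mol. Then the height of the climb. The computed path has a barrier of 41.9 kcal/mol in electronic energy above the minimum at the reactant end of the path at ωB97M-V/def2-TZVP//B3LYP-D3(BJ)/def2-SVP in the gas phase. Regarding that height, the blind forecast of 18.0 kcal/mol for the barrier in electronic energy above the minimum at the reactant end of the path at ωB97M-V/def2-TZVP//B3LYP-D3(BJ)/def2-SVP in the gas phase was 23.9 kcal/mol too low.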